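Which bonds have to be made and broken in `Fc1ccc(-[n:8]2[n:1][n:7][c:4](-c3ccccc3)[n:3]2)cc1>>Fc1ccc([N-:8][N+:3]#[C:4]c2ccccc2)cc1.[N:1]#[N:7]`, and between which labelled atoms?

The step drawn here, read from left to right, is a loss of dinitrogen from a 2-substituted tetrazole to a nitrile imine.

Two bonds have to break, C4-N7 and N8-N1, and neither product holds a bond between atoms that are unjoined in the reactant. The reactant, `Fc1ccc(-[n:8]2[n:1][n:7][c:4](-c3ccccc3)[n:3]2)cc1`, has a five-membered ring of four nitrogens and one carbon, running N8, N1, N7, C4, N3 and back to N8. N8 carries a phenyl ring with fluorine para to the point of attachment. C4 carries an unsubstituted phenyl ring. N1, N7 and N3 carry no substituent. Each of the two breaking bonds has one end at a substituted ring atom, C4 in C4-N7 and N8 in N8-N1, and its other end in the unit that departs. That unit is `[N:1]#[N:7]`, made of N1 and N7, with N1-N7 drawn triple. The other product, `Fc1ccc([N-:8][N+:3]#[C:4]c2ccccc2)cc1`, is an open chain with N8, N3 and C4 in a row. In it C4-N3 is drawn triple, N3 bears a formal positive charge and N8 a formal negative charge. C4 has two neighbours in this drawing, N3 and a carbon of its phenyl ring; N8 likewise has two, N3 and a carbon of the fluorinated ring. The two formal charges cancel, and the reactant and each product are neutral overall.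

No structure was relaxed in a solvent model: each such model acts on the gas-phase geometries as they are; the barriers told here are electronic energies, all at B3LYP-D3(BJ)/def2-SVP; barriers are heights above the reactant at its lowest located minimum. For this step the calculation gives a barrier of 38.5 kcal/mol in the gas phase and of 39.3 kcal/mol in a conductor-like polarizable continuum model of toluene, and the shift is +0.8 kcal/mol. Among the steps counted for the class, 274 in all, this change of medium moves the barrier by +1.7 kcal/mol in the median; +0.6 kcal/mol to +2.0 kcal/mol covers eight of ten steps; this step is one of the counted; it lies within that span. As for a further step of this class, to get the barrier in the conductor-like model of toluene, add 1.7 kcal/mol to the one in the gas phase, the margin being 1.1 kcal/mol (so far does the span reach from its median); the margin is on the shift alone, not on how true the continuum model is; at 1.1 kcal/mol the margin is over half of the median's 1.7 kcal/mol: the rule says which way the barrier shifts rather than how far. For the step at hand, 38.5 kcal/mol plus 1.7 kcal/mol gives 40.2 kcal/mol; computed in the conductor-like model of toluene, the barrier is 39.3 kcal/mol; the gap, 0.9 kcal/mol, lies inside the margin; without the 1.7 kcal/mol of the rule the gap is 0.8 kcal/mol, the smaller of the two: here the 1.7 kcal/mol takes the estimate further off.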